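Student: Everyone quotes "the barrier" for this step, but which number is it?

Tutor: Let us begin with the drawing, `C[C:8](C)=[C:3]=O.C[C:5]#[C:2]C>>C[C:8]1(C)[C:3](=O)[C:5](C)=[C:2]1C`. C8 carries two methyl groups and is doubly bonded to C3, and C3 also carries the oxygen. C5 and C2 are joined by a triple bond, and each of them carries one methyl group. The step drawn here, read from left to right, is a [2+2] cycloaddition of a ketene with an alkyne to a cyclobutenone. Two new bonds form, C8-C2 and C3-C5. C8-C3 drops to a single bond, and C5-C2 is drawn as a double bond in the product. The product holds a ring of four carbon atoms.

One saddle point lies between the two ends of this step, and your question splits in two. How high is it in each kind of energy? And from which starting point do we count?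

We need a convention before any number: the level is ωB97M-V/def2-TZVP//B3LYP-D3(BJ)/def2-SVP in the gas phase and the energies are given in electronic energy, unless something else is named; a barrier is counted from the separated molecules. On that footing, the calculation finds a barrier in electronic energy above the separated molecules at ωB97M-V/def2-TZVP//B3LYP-D3(BJ)/def2-SVP in the gas phase that comes to 25.0 kcal/mol.

Now we go through the kinds of energy, one at a time. With the zero-point term included, the saddle point stands at a barrier in electronic energy with zero-point energy above the separated molecules at ωB97M-V/def2-TZVP//B3LYP-D3(BJ)/def2-SVP in the gas phase that comes to 25.7 kcal/mol.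

The enthalpy of activation is the enthalpy of the saddle point minus the enthalpy of the starting molecules, the heat taken up on reaching it at constant pressure.

Its computed value appears as a barrier in enthalpy above the separated molecules at ωB97M-V/def2-TZVP//B3LYP-D3(BJ)/def2-SVP in the gas phase that comes to 24.8 kcal/mol. The next kind brings a barrier in free energy (harmonic, 1 atm) above the separated molecules at ωB97M-V/def2-TZVP//B3LYP-D3(BJ)/def2-SVP in the gas phase that comes to 38.1 kcal/mol. A different treatment of the low modes brings a barrier in free energy (low modes after Grimme, 1 atm) above the separated molecules at ωB97M-V/def2-TZVP//B3LYP-D3(BJ)/def2-SVP in the gas phase that comes to 37.6 kcal/mol. The other standard state appears in two further values, a barrier in free energy (harmonic, 1 M) above the separated molecules at ωB97M-V/def2-TZVP//B3LYP-D3(BJ)/def2-SVP in the gas phase that comes to 36.2 kcal/mol and a barrier in free energy (low modes after Grimme, 1 M) above the separated molecules at ωB97M-V/def2-TZVP//B3LYP-D3(BJ)/def2-SVP in the gas phase that comes to 35.7 kcal/mol.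

What happens when we move the zero? The two partners also form a complex, and that complex offers a second starting point. The calculation places the saddle point at a barrier in electronic energy above the complex of the two partners at ωB97M-V/def2-TZVP//B3LYP-D3(BJ)/def2-SVP in the gas phase that comes to 28.0 kcal/mol. The same zero also carries a barrier in free energy (low modes after Grimme, 1 atm) above the complex of the two partners at ωB97M-V/def2-TZVP//B3LYP-D3(BJ)/def2-SVP in the gas phase that comes to 30.3 kcal/mol.

How far apart do the two zeros lie at the level of the geometries? Counted from the complex of the two partners the barrier in electronic energy at B3LYP-D3(BJ)/def2-SVP in the gas phase is 4.3 kcal/mol higher than counted from the separated molecules. One caution: in a basis of this size each partner borrows the other's basis functions once the two are close, which lowers the complex and the transition state by a few kcal/mol against the separated molecules (basis-set superposition).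

Where does the step lead? It ends at the ring drawn on the right. The step has a reaction energy in electronic energy between the minima at the two ends of the path at B3LYP-D3(BJ)/def2-SVP in the gas phase that comes to -41.7 kcal/mol. It also has a reaction energy in electronic energy between the minima at the two ends of the path at ωB97M-V/def2-TZVP//B3LYP-D3(BJ)/def2-SVP in the gas phase that comes to -41.9 kcal/mol.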